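`CC(=O)[N:9]=[S@@:4](C1CCC1)[CH2:3][C:8](C)=[CH2:6]`

An acetyl group sits on N9 and a cyclobutyl group on S4 in the reactant of the reaction `CC(=O)[N:9]=[S@@:4](C1CCC1)[CH2:3][C:8](C)=[CH2:6]>>CC(=O)[N:9]([CH2:6][C:8](C)=[CH2:3])[S:4]C1CCC1`. The step drawn here, read from left to right, is a [2,3] rearrangement of an allyl sulfilimine to an N-allyl sulfenamide. In the reactant, S4 carries three groups: N9 through a double bond, the cyclobutyl group and the methylene carbon C3; it is drawn as a stereocentre. C3 links S4 to C8, which bears a methyl group and a double bond to the terminal methylene carbon C6. N9 is bonded to S4 and to the carbonyl carbon of the acetyl group. No formal charges are drawn on either side. The product is a sulfenamide: N9 is bonded to three atoms, namely the carbonyl carbon, S4 and C6, while S4 holds N9 and the cyclobutyl group, and no stereocentre is drawn at sulfur. On the product side, C6-N9 forms and C3-S4 breaks. The sulfur-nitrogen bond, drawn double in the reactant, is drawn single in the product. C8-C3 rises to a double bond, and C6-C8 drops to a single bond. In the product, C3 is the terminal methylene carbon, and C6 is the methylene carbon on N9. One set of geometries, optimised at B3LYP-D3(BJ)/def2-SVP, serves both levels; all energies are electronic energies in the gas phase; by reaction energy is meant the difference between the reactant and the product, each at its lowest located minimum. From B3LYP-D3(BJ)/def2-SVP to B3LYP-D3(BJ)/def2-TZVP this step's reaction energy goes from -27.9 kcal/mol to -19.7 kcal/mol: the reaction energy shifts by +8.2 kcal/mol. Within the class, over 70 counted steps, shifts run from +7.9 kcal/mol to +9.6 kcal/mol in eight cases of ten, with a median of +8.7 kcal/mol; among those counted, this step lies inside that span. As to a further step of the class, the estimate of the reaction energy at B3LYP-D3(BJ)/def2-TZVP is the value at B3LYP-D3(BJ)/def2-SVP plus 8.7 kcal/mol, give or take 0.9 kcal/mol (how far that span reaches from its median); the margin tells how well the one level can stand in for the other in this class, not how accurate either is. On this step: -27.9 kcal/mol plus 8.7 kcal/mol gives -19.2 kcal/mol; the calculation at B3LYP-D3(BJ)/def2-TZVP has -19.7 kcal/mol; the two values lie 0.5 kcal/mol apart, inside the margin; the rule aside, 8.2 kcal/mol separates the value at B3LYP-D3(BJ)/def2-SVP from the value at B3LYP-D3(BJ)/def2-TZVP.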